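Student: How high is the barrier when these two molecules join across the ring, and what does the transition state look like?

Tutor: Let us begin with what the forecaster could see. It had the two drawn structures, the product, the list of bonds that change, and the method to be used. It had no energy, no length and no bond order from the calculation. The naming comes next: partner A is `Br[c:2]1[cH:8][cH:7][cH:1]o1`, which bears C1, C2, C7 and C8, and partner B is `[CH2:3]=[CH:4]C#N`, which bears C3 and C4. In partner A the ring has five atoms, one of them oxygen, and the bromine stands on C2. In partner B the cyano group stands on C4, and C3 is a methylene end. The labelled reaction is `Br[c:2]1o[cH:1][cH:7][cH:8]1.N#C[CH:4]=[CH2:3]>>N#C[C@@H:4]1[C@@H:1]2O[C@@:2](Br)([CH:8]=[CH:7]2)[CH2:3]1`. Two bonds form, C2-C3 and C1-C4. In the drawn structures C8-C7 rises to a double bond, while C3-C4 drops to a single bond. The oxygen stays joined to C1 and C2, and so it becomes a bridge in the bicyclic product. At the transition state the reacting atoms form a ring of six atoms, and the path treated is the exo one.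

From these structures the forecaster reasoned as follows. It reasoned that partner A would give up the special stabilisation of its ring on the way to the saddle point, and that this should make the climb costlier than for an open-chain partner. Bringing two molecules into one was expected to add a further penalty in free energy. The forecaster thought that the cyano group would help by bringing down the empty orbital of partner B. The bromine was expected to donate only weakly. For the geometry, the forecaster expected two forming bonds of unequal length. It reasoned that the cyano group on C4 would tend to make C1-C4 the longer one, but that the bromine on C2 should hinder the approach at the other end. The forecaster judged that C2 would also be the less nucleophilic of the two ring ends. The forecaster concluded that the bromine effect should prevail, so that C2-C3 would be the longer bond and C1-C4 the shorter. As for the position on the path, the forecaster pictured forming bonds still long and a ring only partly disturbed, with partner B expected to be already bent at its carbons; from this it guessed a central transition state.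

Now to the calculation, geometry before energy. The path has a single stage, and the saddle point has a single imaginary frequency of 541i cm-1. At the bromine-bearing end, the optimised structure has C2-C3 measuring 1.99 Å at the transition state. The forecast of 2.32 Å for C2-C3 was 0.33 Å too long. At the other end of partner A, the same structure shows C1-C4 measuring 2.30 Å. For this second contact, the forecast of 2.20 Å for C1-C4 was 0.10 Å too short, which counts as a hit. The guess that C2-C3 would be the longer forming bond does not hold, however: it is the shorter of the two.

How far have the bonds come? A word on definitions is needed: charges are IAO charges and bond orders are Wiberg bond orders in the IAO basis, at B3LYP-D3(BJ)/def2-SVP. By that count, C2-C3 has covered 53% of the way to its product bond order at the transition state, and C1-C4 has covered 36% of the way to its product bond order. Between the two, on average the two forming bonds stand at 44% of their change in bond order. On the position along the path, the blind forecast that the transition state would be central holds: the transition state is central.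

That leaves the height of the climb. The convention is this: energies are given in free energy (harmonic, 1 atm) at ωB97M-V/def2-TZVP//B3LYP-D3(BJ)/def2-SVP in the gas phase, unless something else is named, and a barrier is counted from the separated molecules. A split of the electronic part tells where the cost lies: the 21.6 kcal/mol of electronic energy to distort partner A, the 12.4 kcal/mol of electronic energy to distort partner B and the electronic interaction energy of -18.1 kcal/mol between them add up to the barrier of 15.9 kcal/mol in electronic energy above the separated molecules at B3LYP-D3(BJ)/def2-SVP in the gas phase. With the thermal terms included, the reaction faces a barrier of 33.4 kcal/mol in free energy (harmonic, 1 atm) above the separated molecules at ωB97M-V/def2-TZVP//B3LYP-D3(BJ)/def2-SVP in the gas phase. Set against that number, the blind forecast of 33.0 kcal/mol for the barrier in free energy (harmonic, 1 atm) above the separated molecules at ωB97M-V/def2-TZVP//B3LYP-D3(BJ)/def2-SVP in the gas phase was 0.4 kcal/mol too low, which counts as a hit.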